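`CC/[CH:5]=[CH:4]/[CH:8]=[CH2:1].O=C[C:3](Cl)=[CH2:2]`

One group is swapped: the ethyl group on C5 of the diene `CC/[CH:5]=[CH:4]/[CH:8]=[CH2:1]` becomes a trifluoromethyl group in the diene `FC(F)(F)/[CH:5]=[CH:4]/[CH:8]=[CH2:1]`. The partner is the same in both reactions, `O=C[C:3](Cl)=[CH2:2]`, with a chlorine and a formyl group on C3. Drawn out for the trifluoromethyl member, the reaction is `FC(F)(F)/[CH:5]=[CH:4]/[CH:8]=[CH2:1].O=C[C:3](Cl)=[CH2:2]>>O=C[C@:3]1(Cl)[CH2:1][CH:8]=[CH:4][C@@H:5](C(F)(F)F)[CH2:2]1`, and for the ethyl member it is `CC/[CH:5]=[CH:4]/[CH:8]=[CH2:1].O=C[C:3](Cl)=[CH2:2]>>CC[C@H:5]1[CH:4]=[CH:8][CH2:1][C@:3](Cl)(C=O)[CH2:2]1`. Read across either drawing and the bond changes are plain to see. C1-C3 forms and C5-C2 forms, closing a six-membered ring. C1-C8 and C4-C5 drop to single bonds, C3-C2 drops to a single bond, and C8-C4 rises to a double bond. The swapped group stands directly on a reacting atom: C5 is one of the carbons that picks up a new bond.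

Three questions come out of that. What does the swap do to the barrier? What happens at C5-C2, the new bond on the changed carbon, and at C1-C3 on the other end of the diene? Where does each reaction end up?

Start with the barrier. The setting, unless another is named: electronic energy, ωB97M-V/def2-TZVP//B3LYP-D3(BJ)/def2-SVP, the gas phase, with a barrier measured from the separated molecules. In the calculation, from the ethyl member to the trifluoromethyl member the barrier in electronic energy above the separated molecules at ωB97M-V/def2-TZVP//B3LYP-D3(BJ)/def2-SVP in the gas phase goes up by 1.1 kcal/mol, from 16.1 kcal/mol to 17.2 kcal/mol.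

Now the transition states. The bond to look at is C5-C2, the one on the changed carbon, and then C1-C3. The bond orders are of Wiberg's kind, in the IAO basis, at B3LYP-D3(BJ)/def2-SVP. Start with the distances: C1-C3 at the transition state of the ethyl member, 2.54 Å, is longer than C5-C2, 2.04 Å. For the other diene, C5-C2 at the transition state of the trifluoromethyl member, 2.06 Å, is shorter than C1-C3, 2.56 Å. Which of the two bonds has come further in each member? At the transition state of the ethyl member, C5-C2 is further along than C1-C3, and at the transition state of the trifluoromethyl member, C1-C3 is less advanced than C5-C2. Set side by side, the two members are about the same in the C1-C3 distance, the C5-C2 distance, the mean share of their change in bond order that the two forming bonds have made and the synchronicity, all at the transition state. As for the place along the path, the transition state is early in both members.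

Where does the step end? The reaction energy in electronic energy between the separate, relaxed molecules of the two sides at ωB97M-V/def2-TZVP//B3LYP-D3(BJ)/def2-SVP in the gas phase for the trifluoromethyl member, -49.8 kcal/mol, is lower than that for the ethyl member, -47.4 kcal/mol. Back at the barrier for one last look, the barrier in electronic energy above the separated molecules at B3LYP-D3(BJ)/def2-SVP in the gas phase for the ethyl member, 9.4 kcal/mol, and that for the trifluoromethyl member, 9.6 kcal/mol, are about the same.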